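`N#CC[N:7]=[N+:6]=[N-:9].COC(=O)C[C:2]#[C:3]C`

The question: what does "the barrier" of this step mean, when one saddle point can be quoted as several correct numbers? The ring in which the bonds change has five atoms, N7, N6 and N9 of one partner and C2 and C3 of the other, in the reaction `N#CC[N:7]=[N+:6]=[N-:9].COC(=O)C[C:2]#[C:3]C>>COC(=O)C[c:2]1[n:9][n:6][n:7](CC#N)[c:3]1C`. As drawn, from left to right, this step is a 1,3-dipolar cycloaddition of an azide to an alkyne. N7 bears the methylene with the cyano group, C2 bears the methylene with the ester group, and C3 bears the methyl group. Two bonds form, N7-C3 and N9-C2, and the ring closes in `COC(=O)Cc1nnn(CC#N)c1C`.

How high is the saddle point? From where is it counted? What happens to the number at other levels of theory, and what happens to it in a solvent?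

Unless something else is named, an energy here is an electronic energy at ωB97M-V/def2-TZVP on geometries from B3LYP-D3(BJ)/def2-SVP in the gas phase and a barrier is counted from the separated molecules. The step has a 17.9 kcal/mol barrier in electronic energy above the separated molecules at ωB97M-V/def2-TZVP//B3LYP-D3(BJ)/def2-SVP in the gas phase.

The path also has a minimum at its reactant end, the complex of the two partners. From that minimum, the step has a 23.2 kcal/mol barrier in electronic energy above the complex of the two partners at ωB97M-V/def2-TZVP//B3LYP-D3(BJ)/def2-SVP in the gas phase. The distance between the two zeros has a number of its own. Counted from the complex of the two partners the barrier in electronic energy at B3LYP-D3(BJ)/def2-SVP in the gas phase is 6.9 kcal/mol higher than counted from the separated molecules. One caution: in a basis of this size each partner borrows the other's basis functions once the two are close, which lowers the complex and the transition state by a few kcal/mol against the separated molecules (basis-set superposition).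

Now the starting point stays put and the level of theory changes. One set of structures, the saddle point and the minima on both sides as optimised at B3LYP-D3(BJ)/def2-SVP, gives a barrier in electronic energy above the separated molecules in the gas phase of 12.0 kcal/mol at B3LYP-D3(BJ)/def2-SVP, 18.2 kcal/mol at M06-2X/6-311+G(d,p), 21.1 kcal/mol at M06-2X/def2-TZVP, 16.4 kcal/mol at ωB97X-D/def2-SVP and 17.9 kcal/mol at ωB97M-V/def2-TZVP. How far does each level stand from the one that made the geometries? In electronic energy in the gas phase, the change from B3LYP-D3(BJ)/def2-SVP to ωB97X-D/def2-SVP//B3LYP-D3(BJ)/def2-SVP raises the barrier, counted from the separated molecules, by 4.4 kcal/mol. On the same footing, in electronic energy in the gas phase, the change from B3LYP-D3(BJ)/def2-SVP to M06-2X/6-311+G(d,p)//B3LYP-D3(BJ)/def2-SVP raises the barrier, counted from the separated molecules, by 6.2 kcal/mol. In the third comparison, in electronic energy in the gas phase, the change from B3LYP-D3(BJ)/def2-SVP to M06-2X/def2-TZVP//B3LYP-D3(BJ)/def2-SVP raises the barrier, counted from the separated molecules, by 9.1 kcal/mol.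

The medium comes last, with two solvents and two continuum models for each. For one solvent, going from the gas phase to a conductor-like polarizable continuum model of toluene at B3LYP-D3(BJ)/def2-SVP, in electronic energy, raises the barrier, counted from the separated molecules, by 1.7 kcal/mol, and going from the gas phase to the SMD (solvation model based on density) continuum model of toluene at B3LYP-D3(BJ)/def2-SVP, in electronic energy, moves the barrier, counted from the separated molecules, by 0.8 kcal/mol: the two values count as about the same. For the other, going from the gas phase to a conductor-like polarizable continuum model of acetonitrile at B3LYP-D3(BJ)/def2-SVP, in electronic energy, raises the barrier, counted from the separated molecules, by 3.1 kcal/mol, and going from the gas phase to the SMD (solvation model based on density) continuum model of acetonitrile at B3LYP-D3(BJ)/def2-SVP, in electronic energy, raises the barrier, counted from the separated molecules, by 2.4 kcal/mol.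

Where does the step lead once the ring has closed? The step shows a reaction energy of -69.8 kcal/mol in electronic energy between the minima at the two ends of the path at B3LYP-D3(BJ)/def2-SVP in the gas phase. The calculation finds a reaction energy of -71.1 kcal/mol in electronic energy between the minima at the two ends of the path at ωB97M-V/def2-TZVP//B3LYP-D3(BJ)/def2-SVP in the gas phase.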